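What happens to the hydrogens when ammonia borane meets this imine, and how high is the barrier?

Begin with the groups on the reacting atoms, as the reaction is drawn: `[BH3-:1][NH3+:5].CC(C)(C)/[CH:6]=[N:3]/C>>[BH2:1][NH2:5].CC(C)(C)[CH2:6][NH:3]C`. On the left, boron B1 carries H1 and two further hydrogens, and nitrogen N5, joined to it by a single bond, carries H5 and two further hydrogens. The drawing gives B1 a formal negative charge and N5 a formal positive charge. In the second molecule, carbon C6 carries a tert-butyl group and one hydrogen, nitrogen N3 carries a methyl group, and a double bond joins C6 to N3. No bond changes at the tert-butyl group or the methyl group, so you can set them aside and watch four heavy atoms and two hydrogens.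

Now read the right side, atom by atom. C6 carries the former H1 beside its original hydrogen and the tert-butyl group, and N3 carries the former H5 beside the methyl group and C6. Boron has kept two hydrogens, N5 has kept two hydrogens, and the formal charges are gone from both. Ask of each hydrogen where it came from. H1 started on boron and ends on carbon, so H1-C6 forms and B1-H1 breaks. H5 started on one nitrogen and ends on the other, so H5-N3 forms and H5-N5 breaks. Two bonds form, two break, and C6-N3 drops to a single bond. The imine has become a secondary amine. All of these changes belong to the same step, so one saddle point stands between the complex of the two partners and the products. How high is that saddle point?

Each number in a solvent rests on single points at the gas-phase geometries, in electronic energy at B3LYP-D3(BJ)/def2-SVP, and is set against the gas phase; the barrier is counted from the complex of the two partners; up to 0.5 kcal/mol counts as about the same. The calculation finds a barrier of 18.6 kcal/mol in the gas phase for this step. The conductor-like model raises the barrier by 5.1 kcal/mol in acetonitrile and raises it by 2.9 kcal/mol in toluene. SMD raises the barrier by 5.9 kcal/mol in acetonitrile and raises it by 3.2 kcal/mol in toluene. The two continuum models part most for acetonitrile: SMD gives a barrier 0.8 kcal/mol higher than the conductor-like model. Charges are IAO charges. The named atoms are boron B1 and nitrogen N5 of the adduct, carbon C6 and nitrogen N3 of the imine, and the two hydrogens H5 and H1; at them H5-N3 and H1-C6 form, H5-N5 and B1-H1 break, and C6-N3 drops to a single bond. The named atoms bear about as much charge, whatever its sign, at the transition state as at the reactant end of the path. Of every 100 steps computed alike whose named atoms bear about as much charge, signs aside, at the transition state, acetonitrile in the conductor-like model lowers the barrier in 54, leaves it about the same in 33 and raises it in 13: this step is one of the 13 with the higher barrier; in SMD acetonitrile raises this step's barrier.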